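Which groups sit where in `C/[N:5]=[CH:1]/[C:9](C=O)=[C:6](/C)[CH3:2]>>C[NH:5]/[CH:1]=[C:9](/C=O)[C:6](C)=[CH2:2]`? N5 carries a methyl group and is double-bonded to C1, a carbon with one hydrogen. C1 is joined to C9, which carries the aldehyde group and is double-bonded to C6. C6 carries two methyl groups, and one of them, C2, holds H2, the hydrogen that moves. C2 and N5 are the two ends of the chain C2, C6, C9, C1, N5. As drawn, H2-C2 breaks and H2-N5 forms. Along the chain, C1-N5 drops to a single bond, C6-C9 drops to a single bond, C9-C1 rises to a double bond and C2-C6 rises to a double bond. The aldehyde group stays on C9 and the methyl group stays on N5. On the right-hand side C2 is a methylene end.

As drawn, from left to right, this step is a [1,5] sigmatropic shift of hydrogen from a methyl group, cis to the imine carbon and facing the lone pair of nitrogen, to the nitrogen of a 1-azadiene, giving a dienamine.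

From the structures one would expect H2 to cross from C2 to N5 in one cyclic shift. The forecaster reasoned that breaking at C2 and forming at N5 would be coupled through the same cycle of electrons, so neither should precede the other. It expected the two bonds to change together. It also expected H2 roughly midway between C2 and N5 at the saddle point, which should make the transition state central. The path should run in a single smooth stage, with no intermediate. On the height, the barrier of the all-carbon analogue was the starting point. The forecaster reasoned that nitrogen as the receiving atom should trim that barrier. It expected the aldehyde conjugation in the product to trim it further.

Now the path. For the energies, unless something else is named, an energy here is an electronic energy at B3LYP-D3(BJ)/def2-SVP in the gas phase and a barrier is counted from the minimum at the reactant end of the path. For the bonds, by bond order is meant the Wiberg bond order in the IAO basis.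

Where does the transition state lie? The transition state lies at 51% of the stretch of the path in which the bonds change. Watch H2 there, between C2 and N5: once 51% of the stretch of the path in which the bonds change lies behind, the electronic energy at B3LYP-D3(BJ)/def2-SVP in the gas phase has come to 20.5 kcal/mol above the minimum at the reactant end of the path; H2-N5 measures 1.35 Å (bond order 0.42), H2-C2 measures 1.38 Å (0.45). H2-C2 and H2-N5 are about equally far along at the transition state. As to position, the blind forecast that the transition state would be central holds: the two forming and breaking bonds have made 50% of their change in bond order at the transition state, on average: by that measure (under 40% early, over 60% late) it is central; where it lies on the way, in per cent of the stretch, is another measure.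

Do the two bonds at H2 change together or one after the other? The blind forecast that the two bonds would change together along the path is left without a verdict here.

How high is the saddle point? The climb comes out as a barrier of 24.6 kcal/mol in electronic energy above the minimum at the reactant end of the path at ωB97M-V/def2-TZVP//B3LYP-D3(BJ)/def2-SVP in the gas phase. Beside it stands a barrier of 20.5 kcal/mol in electronic energy above the minimum at the reactant end of the path at B3LYP-D3(BJ)/def2-SVP in the gas phase. The blind forecast of 31.0 kcal/mol for the barrier in electronic energy above the minimum at the reactant end of the path at B3LYP-D3(BJ)/def2-SVP in the gas phase lies 10.5 kcal/mol over the calculated value.

The blind forecast that the path would run in one stage holds: the path has a single stage.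

Then H2 again, between C2 and N5: once 98% of the stretch of the path in which the bonds change lies behind, the electronic energy at B3LYP-D3(BJ)/def2-SVP in the gas phase has come to 3.3 kcal/mol above the minimum at the reactant end of the path; H2-N5 measures 1.02 Å (bond order 0.82), H2-C2 measures 1.92 Å (0.06). The point at 98% of that stretch is not the path's end: its energy stands 6.5 kcal/mol above the minimum at the product end of the path. The step as a whole shows a -3.2 kcal/mol reaction energy in electronic energy between the minima at the two ends of the path at B3LYP-D3(BJ)/def2-SVP in the gas phase.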